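The 3-furyl member: `C/[CH:6]=[N+:4](/C)[O-:3].c1cc(C[C:9]#[CH:7])co1>>C[C@H:6]1[N:4](C)[O:3][CH:7]=[C:9]1Cc1ccoc1`

The oxazol-2-yl member: `C/[CH:6]=[N+:4](/C)[O-:3].c1coc(C[C:9]#[CH:7])n1>>C[C@H:6]1[N:4](C)[O:3][CH:7]=[C:9]1Cc1ncco1`

Read from left to right, both reactions drawn here are of one class: each is a 1,3-dipolar cycloaddition of a nitrone to an alkyne.

What stays the same in both reactions is the nitrone and the working end of the alkyne. In the nitrone, C6 carries a methyl group and a hydrogen and is double-bonded to N4. N4 carries a second methyl group and the formal positive charge, and O3, bonded to N4, carries the formal negative charge. The alkyne is terminal: C7 is the carbon with the hydrogen, C9 is the inner carbon, and a methylene group links C9 to a five-membered ring. In both members, C6-C9 and O3-C7 form. No bond breaks as drawn: C6-N4 drops to a single bond, and C9-C7 goes from a triple to a double bond.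

The one change is the ring on the methylene group. In the 3-furyl member it is a furan, joined through a carbon that is one atom removed from the ring oxygen. In the oxazol-2-yl member it is an oxazole, joined through the carbon between the ring oxygen and the ring nitrogen. Either ring is one atom removed from C9, and none of its atoms is among the labelled reacting atoms. Each product has a new five-membered ring of C6, N4, O3, C7 and C9, with methyl groups on C6 and N4 and the intact furan or oxazole still on its methylene group at C9.

Which barrier is the lower is said only for gaps over 1.0 kcal/mol; the numbers compared are electronic energies at B3LYP-D3(BJ)/def2-SVP; each structure is the one optimised in the gas phase, and the solvent model is laid on it by a single point; for either member a barrier is the height above the separated molecules.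

The 3-furyl member comes to a barrier of 9.1 kcal/mol in the gas phase, the oxazol-2-yl member to one of 7.7 kcal/mol, a gap of 1.4 kcal/mol with the oxazol-2-yl member as the lower.

The 3-furyl member's barrier stands at 11.6 kcal/mol and the oxazol-2-yl member's at 10.4 kcal/mol in a conductor-like polarizable continuum model of toluene; the oxazol-2-yl member's is the lower by 1.2 kcal/mol.

Going from the gas phase to the conductor-like model of toluene, the barrier of the 3-furyl member moves by +2.5 kcal/mol, that of the oxazol-2-yl member by +2.7 kcal/mol; with its sign, as the oxazol-2-yl member's barrier less the 3-furyl member's, the gap reads -1.4 kcal/mol and then -1.2 kcal/mol: a move of 0.2 kcal/mol.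

Among 266 counted pairs that 274 reactions of the class form, the sizes of the moves have these medians: 2.2 kcal/mol for a barrier, 0.2 kcal/mol for a gap; for eight of ten gaps the move is 0.4 kcal/mol or less; 183 of the pairs have a gap that is called in the gas phase: in the conductor-like model of toluene the order is kept in 173 of these, turned round in none and too close to call in 10; this pair is one of those counted.

For a further pair of this class, the gap in the gas phase stands for the gap in the conductor-like model of toluene, give or take 0.4 kcal/mol in eight cases of ten; the barriers themselves move at least twice as far: 2.2 kcal/mol in the median against 0.2 kcal/mol; the 0.4 kcal/mol comes from the spread of the gaps' moves and holds nothing of the error of the continuum model.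

The gap of this pair moves by 0.2 kcal/mol, which lies within the 0.4 kcal/mol of eight in ten; the oxazol-2-yl member has the lower barrier in the gas phase and in the conductor-like model of toluene alike: the order holds.

How often such an estimate holds was counted on some computed cases of the class; for further cases it may hold less often.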